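The step as drawn: `C[S:3]CC1CCC1.C=C[CH2:8][Cl:7]>>C=C[CH2:8][S@@+:3](C)CC1CCC1.[Cl-:7]`. At first sight the forecaster pictured S3 attacking C8 from the side opposite Cl7. The step drawn here, read from left to right, is a bimolecular alkylation of a sulfide by an alkyl halide to a sulfonium salt. In the labels of the drawing, partner A is `C[S:3]CC1CCC1`, which bears S3, and partner B is `C=C[CH2:8][Cl:7]`, which bears Cl7 and C8. Partner A carries S3 between a methyl group and a methylene group that leads to a four-membered ring. Partner B carries Cl7 on C8, and C8 is joined to a vinyl group. The S3-C8 bond forms and the C8-Cl7 bond breaks, so S3 ends with three carbon substituents and a formal positive charge, and Cl7 leaves as chloride.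

The forecaster reasoned that sulfur should be a soft, polarizable nucleophile, well matched to a soft carbon electrophile. The two alkyl groups on S3 were thought to make it a stronger nucleophile. The forecaster judged that the cyclobutylmethyl group would behave like an ordinary primary chain. The vinyl group should stabilise the partly cationic carbon of the transition state through conjugation, and that should lower the barrier relative to a simple primary chloride. Chloride was expected to be a reasonable leaving group, and its departure should be assisted by solvation. Neutral partners should give a charge-separated ion pair, so the polar medium should stabilise the transition state. The forecaster concluded with a single figure for the barrier above the complex. For the geometry, the forecaster expected S3 to approach along the axis of the breaking bond. It reasoned that the forming bond should still be long at the transition state, and that the breaking bond should be clearly stretched. The forecaster concluded that both partial bonds would be comparably extended, and that the transition state would be central.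

For the calculation, energies are given in electronic energy at ωB97M-V/def2-TZVP//B3LYP-D3(BJ)/ma-def2-SVP (with p functions on hydrogen) in a conductor-like polarizable continuum model of acetonitrile, unless something else is named, and a barrier is counted from the complex of the two partners; the geometries were optimised in that medium too. How high is the climb from the complex? On the geometries optimised at B3LYP-D3(BJ)/ma-def2-SVP (with p functions on hydrogen), the saddle point's and those of the minima on both sides, the barrier in electronic energy above the complex of the two partners in a conductor-like polarizable continuum model of acetonitrile comes to 10.3 kcal/mol at B3LYP-D3(BJ)/ma-def2-SVP (with p functions on hydrogen), 20.9 kcal/mol at M06-2X/def2-TZVP, 16.8 kcal/mol at PBE0-D3(BJ)/def2-TZVP, 20.2 kcal/mol at ωB97X-D/def2-TZVP and 20.6 kcal/mol at ωB97M-V/def2-TZVP. The blind forecast of 16.0 kcal/mol for the barrier in electronic energy above the complex of the two partners at ωB97M-V/def2-TZVP//B3LYP-D3(BJ)/ma-def2-SVP (with p functions on hydrogen) in a conductor-like polarizable continuum model of acetonitrile lies 4.6 kcal/mol under the calculated value.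

The path has a single stage. For the whole step the calculation has a reaction energy in electronic energy between the minima at the two ends of the path at ωB97M-V/def2-TZVP//B3LYP-D3(BJ)/ma-def2-SVP (with p functions on hydrogen) in a conductor-like polarizable continuum model of acetonitrile that comes to -7.0 kcal/mol. The gas phase offers a further comparison: going from the gas phase to a conductor-like polarizable continuum model of acetonitrile at B3LYP-D3(BJ)/ma-def2-SVP (with p functions on hydrogen), both on the geometries optimised in a conductor-like polarizable continuum model of acetonitrile, in electronic energy, lowers the barrier, counted from the separated molecules, by 10.8 kcal/mol. What does the climb cost each partner? The electronic distortion energy of partner A at B3LYP-D3(BJ)/ma-def2-SVP (with p functions on hydrogen) in a conductor-like polarizable continuum model of acetonitrile, 0.2 kcal/mol, is smaller than that of partner B, 16.9 kcal/mol. Against that cost stands an electronic interaction energy of -10.2 kcal/mol between the two distorted partners at the transition state at B3LYP-D3(BJ)/ma-def2-SVP (with p functions on hydrogen) in a conductor-like polarizable continuum model of acetonitrile. The frontier orbitals come next, with the HOMO of partner A at -6.2 eV at B3LYP-D3(BJ)/ma-def2-SVP (with p functions on hydrogen) and the LUMO of partner B at -1.0 eV at B3LYP-D3(BJ)/ma-def2-SVP (with p functions on hydrogen). The gap from the HOMO of partner A to the LUMO of partner B at B3LYP-D3(BJ)/ma-def2-SVP (with p functions on hydrogen), 5.2 eV, is smaller than the gap from the HOMO of partner B to the LUMO of partner A at B3LYP-D3(BJ)/ma-def2-SVP (with p functions on hydrogen), 7.9 eV.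

Now the two changing bonds. The breaking bond enters with C8-Cl7 at 1.85 Å at the reactant end of the path, and next comes C8-Cl7 at 2.45 Å at the transition state. The forecast of 2.35 Å for C8-Cl7 is 0.10 Å shorter than the calculated value and counts as a hit. The forming bond ends the path with S3-C8 at 1.85 Å at the product end of the path, and its value at the saddle point is S3-C8 at 2.65 Å at the transition state. The forecast of 2.50 Å for S3-C8 is 0.15 Å shorter than the calculated value and counts as a hit. The three reacting atoms stand at an angle S3-C8-Cl7 of 162° at the transition state.

How far have the two bonds come? Bond orders are Wiberg bond orders in the IAO basis and charges are IAO charges, at B3LYP-D3(BJ)/ma-def2-SVP (with p functions on hydrogen). The optimised structure carries an S3-C8 bond order of 0.28 at the transition state and a C8-Cl7 bond order of 0.37. S3-C8 has covered 30% of the way to its product bond order, and C8-Cl7 has covered 60% of the way to its product bond order. On average the two forming and breaking bonds stand at 45% of their change in bond order. The two bonds also yield a synchronicity of 0.66 at the transition state. The blind forecast that the transition state would be central holds: this is a central transition state.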